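Take the two molecules on the left and ask what sits on their reacting atoms. In `[CH:9]#[N+:8][CH2-:6]`, C6 is a methylene carbon with a formal negative charge, bonded to N8, which has a formal positive charge; C9 bears one hydrogen and has a triple bond to N8. In `COC(C[C:7]#[CH:1])OC`, the triple bond joins C1, the terminal carbon with its one hydrogen, to C7, which bears a methylene group, and that methylene is attached to a carbon with two methoxy groups. Now you can write the whole step: `[CH:9]#[N+:8][CH2-:6].COC(C[C:7]#[CH:1])OC>>COC(C[C:7]1=[CH:1][CH2:6][N:8]=[CH:9]1)OC`. The step drawn here, read from left to right, is a 1,3-dipolar cycloaddition of a nitrile ylide to an alkyne.

What is new on the right? Two bonds form: C9-C7 and C6-C1. Which ends meet? The hydrogen-bearing C9 of the ylide joins the substituted alkyne carbon C7, and the methylene carbon C6 joins the terminal carbon C1. What is gone? You will find no link between two atoms cut outright: C7-C1, a triple bond on the left, stands as a double bond on the right, and the triple bond between carbon and nitrogen in the ylide is a double bond there too. The formal charges of the ylide are gone as well. And the product? It is the one neutral molecule `COC(C[C:7]1=[CH:1][CH2:6][N:8]=[CH:9]1)OC`, with a five-membered ring of four carbons and one nitrogen.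

Throughout this class two molecules become one; geometries, harmonic frequencies and energies are all computed at B3LYP-D3(BJ)/def2-SVP in the gas phase; both reaction energies are taken between the separate, relaxed molecules of the two sides, the reactant side's energy being taken off the product side's. This step has an electronic reaction energy of -93.2 kcal/mol; with zero-point energy it stands at -86.8 kcal/mol: a correction of +6.4 kcal/mol. The correction is a change in zero-point energy, the energy that every vibration keeps even at absolute zero: one molecule made from two has more vibrations than the two had together. Across all classes, over 22,029 computed steps in which two molecules become one (none larger than 28 non-hydrogen atoms), the median correction is +4.5 kcal/mol, four in five from +3.4 kcal/mol to +5.6 kcal/mol; without a class to go by, the estimate is the electronic reaction energy plus 4.5 kcal/mol, give or take 1.1 kcal/mol. That count is mostly of cycloadditions, though, and a whole class of any kind can lie outside its margin. The 296 steps counted for this class have their median correction at +5.7 kcal/mol, and four in five of the corrections lie between +5.4 kcal/mol and +6.4 kcal/mol; the step told here stands at the upper end of that range. The reaction energy with zero-point energy of a further step of this class is estimated by its electronic reaction energy plus 5.7 kcal/mol, the margin being 0.7 kcal/mol, that range's farthest reach from its median; such a margin covers the correction alone and says nothing of how accurate either reaction energy is. For this step the count of molecules alone leads to -88.7 kcal/mol, the calculation to -86.8 kcal/mol: a gap of 1.9 kcal/mol, outside the count's margin of 1.1 kcal/mol. With the class known, -93.2 kcal/mol plus 5.7 kcal/mol comes to -87.5 kcal/mol, which leaves 0.7 kcal/mol to the computed -86.8 kcal/mol, inside the class's margin of 0.7 kcal/mol; here the class's rule comes nearer.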